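Question: how high is the barrier of the step below, and what number does each level of theory give for it?

In the reaction `CCC[C:2]1=[CH:5][CH2:3][CH2:4][CH:8]=[C:11]1C.[CH:1]#[CH:10]>>CCC[c:2]1[cH:5][cH:3][cH:4][cH:8][c:11]1C.[CH2:1]=[CH2:10]`, the propyl group stands on C2 and the methyl group on C11, two neighbouring carbons of a six-membered ring. C2-C5 and C8-C11 are the two double bonds of that ring. The two ring methylene carbons, C3 and C4, are bonded to each other and carry the hydrogens that move, while C5 and C8 lie between them and the substituted carbons. The partner `[CH:1]#[CH:10]` carries one hydrogen on each of C1 and C10, and no other group. H3-C3 and C4-H4 break; H3-C1 and H4-C10 form. C1-C10 is drawn triple on the left and double on the right. Around the ring, C3-C4, C3-C5, C4-C8 and C11-C2 gain double-bond character.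

As drawn, from left to right, this step is a transfer of two hydrogens from a cyclohexadiene to an alkyne, drawn as one step.

The saddle point and the minima on both sides were optimised at B3LYP-D3(BJ)/def2-SVP in gas phase, and every other level named here is a single point on those structures. How high does the saddle point stand above the two separate molecules, and what lies between the two sides of the equation?

The level is B3LYP-D3(BJ)/def2-SVP in the gas phase, the energies are given in electronic energy and a barrier is counted from the separated molecules, unless something else is named. The calculation gives a barrier of 23.1 kcal/mol at B3LYP-D3(BJ)/def2-SVP in the gas phase, in electronic energy, above the separated molecules. Beside it stands a reaction energy of -55.0 kcal/mol at B3LYP-D3(BJ)/def2-SVP in the gas phase, in electronic energy, between the separate, relaxed molecules of the two sides.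

What do the single points give? Take B3LYP/6-31G(d) to begin with. This single point yields a barrier of 29.6 kcal/mol at B3LYP/6-31G(d)//B3LYP-D3(BJ)/def2-SVP in the gas phase, in electronic energy, above the separated molecules, and with it comes a reaction energy of -56.2 kcal/mol at B3LYP/6-31G(d)//B3LYP-D3(BJ)/def2-SVP in the gas phase, in electronic energy, between the separate, relaxed molecules of the two sides. As for the shift, in electronic energy in the gas phase, the change from B3LYP-D3(BJ)/def2-SVP to B3LYP/6-31G(d)//B3LYP-D3(BJ)/def2-SVP raises the barrier, counted from the separated molecules, by 6.5 kcal/mol.

The remaining two levels share one basis set, so they can be read one functional after the other. The first of them yields a barrier of 33.6 kcal/mol at M06-2X/6-311+G(d,p)//B3LYP-D3(BJ)/def2-SVP in the gas phase, in electronic energy, above the separated molecules, and the two sides stand at a reaction energy of -48.7 kcal/mol at M06-2X/6-311+G(d,p)//B3LYP-D3(BJ)/def2-SVP in the gas phase, in electronic energy, between the separate, relaxed molecules of the two sides. In electronic energy in the gas phase, the change from B3LYP-D3(BJ)/def2-SVP to M06-2X/6-311+G(d,p)//B3LYP-D3(BJ)/def2-SVP raises the barrier, counted from the separated molecules, by 10.5 kcal/mol.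

The second of them yields a barrier of 31.8 kcal/mol at ωB97X-D/6-311+G(d,p)//B3LYP-D3(BJ)/def2-SVP in the gas phase, in electronic energy, above the separated molecules, and the two sides stand at a reaction energy of -50.6 kcal/mol at ωB97X-D/6-311+G(d,p)//B3LYP-D3(BJ)/def2-SVP in the gas phase, in electronic energy, between the separate, relaxed molecules of the two sides. In electronic energy in the gas phase, the change from B3LYP-D3(BJ)/def2-SVP to ωB97X-D/6-311+G(d,p)//B3LYP-D3(BJ)/def2-SVP raises the barrier, counted from the separated molecules, by 8.7 kcal/mol.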